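How large a correction separates the two barriers quoted for this ring closure, and what margin do I keep on a further reaction of the same class?

Look at which groups sit on the reacting atoms in the reaction as drawn: `CC(C)(C)/[C:4]([CH:9]=[CH2:7])=[CH:3]/[C:6](C)=[C:1]=O>>CC(C)(C)[C:4]1=[CH:9][CH2:7][C:1](=O)[C:6](C)=[CH:3]1`. The step drawn here, read from left to right, is a six-electron ring closure of a dienylketene to a cyclohexa-2,4-dienone.

Take the reactant along its chain of carbons. C7 is a methylene end with two hydrogens, and it is doubly bonded to C9, which carries one hydrogen. Those two atoms are the vinyl group on C4. C4 also carries the tert-butyl group, and it is doubly bonded to C3. C3 carries one hydrogen and is singly bonded to C6. C6 carries a methyl group and is doubly bonded to C1. C1 is the central carbon of the ketene unit, and its other double bond goes to the oxygen.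

So the chain runs C7, C9, C4, C3, C6, C1, with three carbon-carbon double bonds drawn along it and a single bond between each pair. Its two ends are C7 and C1.

Now the changes. One bond forms: C1-C7 joins the two ends, so a ring of six carbon atoms closes. Nothing is drawn as breaking, and no hydrogen changes its carbon. The other changes are changes of bond order. C9-C7 drops to a single bond, C3-C4 drops to a single bond, and C1-C6 drops to a single bond. C4-C9 rises to a double bond, and C6-C3 rises to a double bond.

What is new in the product is the ring itself, with C7 as a ring methylene bonded to C1 and C1 as a ketone carbon. The tert-butyl group on C4 and the methyl group on C6 now stand on ring carbons.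

Counted from the reactant at its lowest located minimum; in this class one molecule passes through the saddle point; all at B3LYP-D3(BJ)/def2-SVP, geometries and harmonic frequencies too, as an ideal gas at 298.15 K and 1 atm. Added here are the changes in zero-point energy and thermal enthalpy and the entropy term, which is minus the temperature times the change in entropy. In electronic energy 6.4 kcal/mol, in free energy 7.4 kcal/mol: this reaction's correction comes to +1.0 kcal/mol. By itself the entropy term is +2.0 kcal/mol: on one molecule's way to the saddle point, translation and nearly all rotation stay as they were. In the 66 reactions counted for this class the median correction is +1.3 kcal/mol, four in five from +0.7 kcal/mol to +2.1 kcal/mol; here it lies inside that range. Among these reactions a correction of +1.3 kcal/mol brought the electronic barrier to the one in free energy, within a margin of 0.8 kcal/mol, in at least four cases in five. 6.4 kcal/mol plus 1.3 kcal/mol makes 7.7 kcal/mol; computed: 7.4 kcal/mol; the gap, 0.3 kcal/mol, lies inside the margin.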